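Two bonds have to be made in `C/[N+:7]([CH2-:2])=[CH:3]/[C:1](C)=O.CN(C)[CH:5]=[CH2:6]>>CN(C)[C@H:5]1[CH2:2][N:7](C)[C@@H:3]([C:1](C)=O)[CH2:6]1`: C3-C6 and C2-C5, and no bond is drawn as broken. As drawn, from left to right, this step is a 1,3-dipolar cycloaddition of an azomethine ylide to an alkene. The ylide `[CH2-:2]/[N+:7](C)=[CH:3]\[C:1](C)=O` has a reacting chain of three atoms, C2, N7 and C3. C2 is a methylene end with the formal negative charge. N7 carries the formal positive charge and a methyl group. C3 is joined to N7 by a double bond and bears one hydrogen and an acetyl group, attached through C1. The alkene `[CH2:6]=[CH:5]N(C)C` has two reacting carbons: C5 bears one hydrogen and the dimethylamino group, and C6 is a methylene end. C3 bonds to C6 and C2 bonds to C5. C6-C5 drops to a single bond, and the carbon-nitrogen double bond of the ylide becomes a single bond as well. The product `C[C:1](=O)[C@H:3]1[CH2:6][C@@H:5](N(C)C)[CH2:2][N:7]1C` contains a new five-membered ring of C2, C5, C6, C3 and N7, with N7 now a neutral amine nitrogen. C3 and C5 are now stereocentres, and C2 and C6 are ring methylene groups. Both barriers start from the separated molecules; B3LYP-D3(BJ)/def2-SVP, gas phase, is the level of geometries, harmonic frequencies and energies alike; in this class two molecules meet at the saddle point. Zero-point energy is what a molecule's vibrations keep at absolute zero; a barrier takes in its change from starting point to saddle point. This step's barrier is 6.5 kcal/mol in electronic energy and 8.0 kcal/mol with zero-point energy: a correction of +1.5 kcal/mol. The class is counted over 170 steps: their median correction is +1.5 kcal/mol, and four in five of them fall between +1.1 kcal/mol and +1.9 kcal/mol; the step told here lies inside that range. The rule to carry over: electronic barrier plus 1.5 kcal/mol gives the barrier with zero-point energy, within 0.4 kcal/mol for at least four in five counted steps. For this step the sum is 8.0 kcal/mol, the computed barrier 8.0 kcal/mol: a gap of 0.0 kcal/mol, inside the margin.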